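How high is the barrier for this step? I turn to the drawing.

`[RhH2+:7]<-1(<-[P:4](C)(C)C)(<-[CH:6]([C@@H]2[C@H](NC(=O)[O:8]2)c2ccc(OC)cc2)=[CH2:2]1)(<-[OH:1]C)<-[P:3](C)(C)C>>[RhH+:7](<-[P:4](C)(C)C)([C@H:6]([C@H]1[O:8]C(=O)N[C@@H]1c1ccc(cc1)OC)[CH3:2])(<-[OH:1]C)<-[P:3](C)(C)C`

The step is a hydride shift from a cationic rhodium dihydride to the end carbon of a bound alkene. I start at the metal. At the start Rh7 carries two trimethylphosphine ligands and methanol. A second hydrogen sits on Rh7 and stays there through the step. The alkene joins C6 and C2. C2 carries only hydrogens, and C6 carries the ring. That ring has five members, with O8, a nitrogen and a carbonyl carbon in it. A methoxyphenyl group sits on the ring carbon beside the nitrogen. H1 sits on the methanol oxygen. The whole is a cation with one charge, treated without a counterion. The alkene starts lined up with the bond from Rh7 to H7, so no turn is in the barrier. Both energies and geometries were obtained with OrbMol v2, which is a neural network potential.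

The forecaster saw the drawing, the type of step and a note on the start, and no number. It reasoned that the cationic metal was electron-poor and held the alkene mainly through what the alkene donated, while the strongly donating phosphines kept the hydrides hydridic. With the alkene already aligned with Rh7-H7, it saw little reorganisation ahead and pictured a compact four-centre shift of H7 onto C2 over a low barrier. It sent H7 to the unhindered end and left C6 on the metal as a secondary alkyl, and it judged that the ring crowding the phosphines would raise the barrier a little. It thought O8 might lean toward the emptied site, that the new methyl group might offer an agostic contact, and that H1 might form a weak hydrogen bond. Trading a metal-hydride bond and a side-on alkene bond for a carbon-hydrogen bond and a metal-alkyl bond looked favourable to it, but the unsaturated five-coordinate centre left behind limited its estimate to mild exothermicity. It took the saddle point as early to central, with Rh7-H7 stretched only modestly, as hydrogen stays near the metal in such shifts.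

Now I test that story. I follow the moving atom first. C2-H7 forms while Rh7-H7 and Rh7-C2 turn into an agostic contact. In the first minimum Rh7-H7 is 1.57 Å, at the transition state 1.61 Å, in the second minimum 1.87 Å. For Rh7-H7 at the saddle the guess stood at 1.65 Å, 0.04 Å too long. Next I look at the carbon end. Rh7-C2 passes from 2.26 Å in the first minimum to 2.25 Å in the transition state and to 2.34 Å in the second minimum. Rh7-C6 is 2.17 Å at the saddle and 2.07 Å in the second minimum. At the transition state C6-C2 measures 1.42 Å; it is 1.38 Å in the first minimum and 1.50 Å in the second minimum. C2-H7 is 1.18 Å in the second minimum. The saddle-point length of C2-H7 is left out, as the method fixes it less well. At the end H7 and C2 are held by Rh7 in an agostic contact that is not drawn. The angle Rh7-H7-C2 reads about 90° in the transition state, against 75° in the first minimum and 98° in the second minimum. The phosphines answer too. Rh7-P4 is 2.39 Å in the first minimum, 2.35 Å at the saddle point and 2.24 Å in the second minimum. Rh7-P3 reads 2.31 Å at the transition state, against 2.28 Å in the first minimum and 2.37 Å in the second minimum. I also watch the methanol and the ring oxygen. The contact H1···O8 measures 1.9 Å at the transition state, against 1.9 Å in the first minimum and 1.8 Å in the second minimum.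

Now the energy. OrbMol v2 aims to copy ωB97M-V/def2-TZVPD; a small network trained at that level on similar steps corrected the electronic energies. I take the energies in order. Gas-phase electronic energy is meant, measured from the starting form. I read a climb of 3.2 kcal/mol to the saddle point. The barrier comes from a single initial conformer. For the barrier the forecast stood at 8.0 kcal/mol, 4.8 kcal/mol too high. Counted from the start, the final form is 4.0 kcal/mol lower. The guess of -5.0 kcal/mol for the end minus the start came out 1.0 kcal/mol too low. I also find a return barrier of 7.2 kcal/mol. Two limits stay in my mind. Electronic energies hold no zero-point energy, while a hydrogen moves in this step. Forms with the ligands rearranged were not computed. This is one step of the cycle, from a complex taken as already formed.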